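At first sight the forecaster thought that the nitrogen molecule was about as unreactive a partner as exists, with a short, very strong triple bond and no polarity to exploit. Partner A is `C[C:4]1(C)C[CH:5]1[NH2:9]`, which bears C4, C5, H9 and N9, and partner B is `[N:2]#[N:8]`, which bears N2 and N8. What can be read off the drawing alone? The three-membered ring of partner A has two methyl groups on C4, and C5 carries N9 with its hydrogen H9. The ring bond C4-C5 breaks and the new bond C4-N2 forms. N9-H9 breaks and N8-H9 forms. The product is drawn with a double bond between C5 and N9 and another between N2 and N8. At the transition state the reacting atoms form a ring of six atoms.

What would let so inert a molecule attack at all? The forecaster reasoned that the ring bond would have to be largely broken for N2 to attack C4. It reasoned that this would give C4 radical or cationic character. It thought that the two methyl groups would stabilise electron deficiency at C4. It also argued that opening the small ring should lower the cost of stretching C4-C5. The amine on C5 was thought to push electron density toward the breaking bond and to deliver the hydrogen to N8. The forecaster judged the trade poor all the same: C4-C5, N9-H9 and part of a triple bond would be lost, and a new C4-N2, a carbon-nitrogen pi bond and a weaker N8-H9 would be gained. It concluded that the barrier would reflect that poor balance. The forecaster expected a late transition state resembling the product. At that point C4-C5 should already be stretched, and C4-N2 should be close to a single bond in length.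

Each of those claims needs its own test. Is there any intermediate to reckon with? The path has a single stage. How high, then, is the one climb? A convention comes before any height: unless something else is named, an energy here is an electronic energy at M06-2X/def2-TZVP on geometries from B3LYP-D3(BJ)/def2-SVP in the gas phase, and a barrier is counted from the separated molecules. The calculation arrives at a barrier in electronic energy above the separated molecules at M06-2X/def2-TZVP//B3LYP-D3(BJ)/def2-SVP in the gas phase that comes to 83.0 kcal/mol. The blind forecast of 66.0 kcal/mol for the barrier in electronic energy above the separated molecules at M06-2X/def2-TZVP//B3LYP-D3(BJ)/def2-SVP in the gas phase came out 17.0 kcal/mol too low.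

Which orbitals face each other across the two molecules? Partner A has the HOMO of partner A at -5.9 eV at B3LYP-D3(BJ)/def2-SVP and the LUMO of partner A at 1.3 eV at B3LYP-D3(BJ)/def2-SVP. Partner B has the HOMO of partner B at -11.7 eV at B3LYP-D3(BJ)/def2-SVP and the LUMO of partner B at -0.7 eV at B3LYP-D3(BJ)/def2-SVP. Set against each other, the gap from the HOMO of partner A to the LUMO of partner B at B3LYP-D3(BJ)/def2-SVP, 5.2 eV, is smaller than the gap from the HOMO of partner B to the LUMO of partner A at B3LYP-D3(BJ)/def2-SVP, 13.0 eV.

Now the geometry, bond by bond. How far has the ring bond opened at the saddle point? The path opens with C4-C5 measuring 1.53 Å at the reactant end of the path and reaches C4-C5 measuring 2.29 Å at the transition state. The forecast of 2.15 Å for C4-C5 came out 0.14 Å too short, which counts as a hit.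

And where does the incoming nitrogen stand? The computed saddle point has C4-N2 measuring 2.03 Å, on the way to C4-N2 measuring 1.50 Å at the product end of the path. The blind forecast of 1.70 Å for C4-N2 at the transition state came out 0.33 Å too short.

The travelling hydrogen still has to be located. Between N9 and N8 the saddle point holds it with N9-H9 measuring 1.57 Å and N8-H9 measuring 1.12 Å.

A length alone leaves open how much of a bond remains, and for that another measure has to come in. Here by bond order is meant the Wiberg bond order in the IAO basis, by charge the IAO charge, at B3LYP-D3(BJ)/def2-SVP. For the two bonds being made, the bond order of C4-N2 at the transition state, 0.55, is smaller than that of N8-H9, 0.67. For the two being broken, the bond order of N9-H9 at the transition state, 0.21, is larger than that of C4-C5, 0.15. The carbon-nitrogen and nitrogen-nitrogen links of the ring carry C5-N9 with a bond order of 1.75 at the transition state and N2-N8 with a bond order of 2.27.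

One question is left: where on the way from reactants to product does the saddle point lie? On the ring bond and the new carbon-nitrogen bond, C4-C5 has made 84% of its change in bond order, and C4-N2 has made 58% of its change in bond order. On the hydrogen's two bonds, N9-H9 has made 77% of its change in bond order, and N8-H9 has made 75% of its change in bond order. The four forming and breaking bonds have made 74% of their change in bond order on average. The blind forecast that the transition state would be late holds: the transition state is late.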